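`CC(=O)/[CH:3]=[N+:4](/C)[O-:1].C1CC1[C:5]#[CH:6]>>CC(=O)[C@@H:3]1[N:4](C)[O:1][CH:6]=[C:5]1C1CC1`

`CC/[CH:3]=[N+:4](/C)[O-:1].C1CC1[C:5]#[CH:6]>>CC[C@H:3]1[N:4](C)[O:1][CH:6]=[C:5]1C1CC1`

The two reactions drawn here belong to one class: read from left to right, each is a 1,3-dipolar cycloaddition of a nitrone to an alkyne.

What stays the same in both reactions is the alkyne, ethynylcyclopropane, and the nitrone core. In the alkyne, C5 carries the cyclopropyl ring and is triply bonded to C6, the terminal carbon with its hydrogen. In the nitrone, C3 is doubly bonded to N4, which bears a positive formal charge and a methyl group, and N4 is singly bonded to O1, which bears a negative formal charge. Two bonds form in each reaction: C3-C5 and O1-C6. Neither drawing has a bond breaking outright. C3-N4 drops to a single bond, and the triple bond C5-C6 becomes a double bond. The one group that is changed stands on C3, an atom of the new bond C3-C5: the acetyl member has an acetyl group there, joined through its carbonyl carbon, and the ethyl member has an ethyl group. C3 also keeps its hydrogen. Each product is an isoxazoline, a neutral ring of five atoms in the order O1, N4, C3, C5, C6, with the methyl group on N4, the cyclopropyl ring on C5 and the changed group on C3.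

The numbers compared are barriers at B3LYP-D3(BJ)/def2-SVP in the gas phase; a barrier means, for both members, the height above the separated molecules; no lower barrier is named where the two lie within 1.0 kcal/mol; each structure is optimised at B3LYP-D3(BJ)/def2-SVP, and the harmonic frequencies are computed on it at the same level; the free energies are for 298.15 K, each molecule taken as an ideal gas at 1 atm; from two separated molecules a barrier in free energy also counts the free motion that is lost when the two move as one at the saddle point, which the electronic energy leaves out.

In electronic energy, the acetyl member has a barrier of 8.5 kcal/mol and the ethyl member one of 11.3 kcal/mol: the acetyl member has the lower one, by 2.8 kcal/mol.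

The acetyl member comes to a barrier of 22.2 kcal/mol in free energy, the ethyl member to one of 24.4 kcal/mol: the two lie 2.2 kcal/mol apart, and the acetyl member has the lower barrier.

With the change of the kind of energy the acetyl member's barrier moves by +13.7 kcal/mol and the ethyl member's by +13.1 kcal/mol; the ethyl member's barrier less the acetyl member's makes a gap of +2.8 kcal/mol before the change and of +2.2 kcal/mol after, a move of 0.6 kcal/mol.

With 264 pairs of 272 reactions of this class counted, the same change of the kind of energy moves a barrier by 13.4 kcal/mol in the median and a pair's gap by 0.5 kcal/mol, sizes without sign; eight of ten gaps move by 0.9 kcal/mol or less; of the 181 pairs whose gap is called in electronic energy, the order is kept in free energy by 162, turned round by none and too close to call for 19; this pair is among those counted.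

Should a further pair of this class come up, the estimate of the gap in free energy is the gap in electronic energy, to within 0.9 kcal/mol in eight cases of ten; a barrier by itself moves by 13.4 kcal/mol in the median, at least twice as far as a gap (0.5 kcal/mol); the 0.9 kcal/mol comes from the spread of the gaps' moves and holds nothing of the error of the harmonic treatment.

With 0.6 kcal/mol, the move of this pair's gap lies within the 0.9 kcal/mol that eight of ten keep; the pair's order holds: the acetyl member has the lower barrier in electronic energy and in free energy.

How often such an estimate holds was counted on some computed cases of the class; for further cases it may hold less often.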